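`COC(OC)[C@@:2]1(C)[CH2:3][O:9][C:4]1=O`

What can be read off the drawing before anything is claimed? The reactant is a four-membered ring of C2, C3, O9 and C4. C2 is quaternary: besides its two ring bonds it carries a methyl group and a dimethoxymethyl group. C3 is a plain methylene end, bonded to the ring oxygen O9. C4 is a carbonyl carbon that bears O9 and the exocyclic oxygen, so the ring holds an ester group. No atom of the methyl or dimethoxymethyl group is among those that react. The reaction as drawn is `COC(OC)[C@@:2]1(C)[CH2:3][O:9][C:4]1=O>>COC(OC)[C:2](C)=[C:4]=O.[CH2:3]=[O:9]`.

The step drawn here, read from left to right, is a [2+2] cycloreversion of a beta-lactone to a ketene and a carbonyl compound.

Which bonds have to go? C2-C3 and O9-C4 break. C2-C4 rises to a double bond, and C3-O9 rises to a double bond, which leaves C3 and O9 as formaldehyde. The drawing fixes all of this, yet it cannot say at what cost or in what sequence. Four things have to be known: how high the path climbs, where its top stands, whether it runs in one stage, and which bond goes when.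

What would one expect from the structures alone? The forecaster pictured the step run backward, with the carbonyl oxygen engaging the central ketene carbon and the carbon-carbon bond closing only afterwards. Read in the direction drawn, C2-C3 should then lengthen well before O9-C4 gives way. The forecaster thought the two groups on C2 would support that ordering. The forecaster judged that the path would still run in one stage through one transition state. The products were expected to lie above the ring in energy, so the transition state should lie late. Two strong single bonds would have to break with the new pi bonds forming late, and the forecaster guessed the height of the barrier from that.

Each of those claims needs a number behind it. What has to be fixed before a height means anything? In what comes, energies are given in electronic energy at B3LYP-D3(BJ)/def2-SVP in the gas phase, unless something else is named, and a barrier is counted from the minimum at the reactant end of the path. By bond order is meant the Wiberg bond order in the IAO basis, by charge the IAO charge.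

The place to look is the pair of ring bonds that break: at 27% of the stretch of the path in which the bonds change the electronic energy at B3LYP-D3(BJ)/def2-SVP in the gas phase is 26.0 kcal/mol above the minimum at the reactant end of the path, with C2-C3 at 1.72 Å (bond order 0.86), O9-C4 at 1.44 Å (0.90).

Where does the transition state stand in that stretch? The transition state lies at 65% of the stretch of the path in which the bonds change. The blind forecast that the transition state would be late holds: judged by how far the bond changes have come, the transition state is late.

What does it cost to reach that point? The climb comes out as a barrier of 58.5 kcal/mol in electronic energy above the minimum at the reactant end of the path at B3LYP-D3(BJ)/def2-SVP in the gas phase. Beside it stands a barrier of 62.2 kcal/mol in electronic energy above the minimum at the reactant end of the path at ωB97M-V/def2-TZVP//B3LYP-D3(BJ)/def2-SVP in the gas phase. On the height of the climb, the blind forecast of 50.0 kcal/mol for the barrier in electronic energy above the minimum at the reactant end of the path at B3LYP-D3(BJ)/def2-SVP in the gas phase lies 8.5 kcal/mol under the calculated value.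

Is there one stage of bond change along the path, or are there several? As to the shape of the path, the blind forecast that the path would run in one stage holds: along the path the bonds change in one stage.

Do the two ring bonds change together or one after the other? The quantity to ask for is the point at which each has come to the middle of its change. C2-C3 reaches half of its change at 58% of the stretch of the path in which the bonds change, and O9-C4 reaches half of its change at 53% of that stretch. Concerning the sequence, the blind forecast that C2-C3 would change before O9-C4 along the path stays open: the calculation does not settle it.

What is left of the two ring bonds beyond the transition state? The same pair is the thing to read once more: at 76% of the stretch of the path in which the bonds change the electronic energy at B3LYP-D3(BJ)/def2-SVP in the gas phase is 55.6 kcal/mol above the minimum at the reactant end of the path, with C2-C3 at 2.27 Å (bond order 0.20), O9-C4 at 2.15 Å (0.14).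

The point at 76% of that stretch is not the path's end: its energy stands 23.3 kcal/mol above the minimum at the product end of the path. The calculation gives a reaction energy in electronic energy between the minima at the two ends of the path at B3LYP-D3(BJ)/def2-SVP in the gas phase that comes to 32.3 kcal/mol.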